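Student: If carbon monoxide goes into a carbon-hydrogen bond of an alcohol's chain, what happens along the way, and how high is the hill?

Tutor: Let us begin at the reactant end, where every bond is still as drawn. One partner is carbon monoxide, `[C-:6]#[O+:2]`, whose carbon C6 carries the formal negative charge and whose oxygen O2 carries the formal positive one. The other partner is the tertiary alcohol `CC(C)(O)C[CH2:4]C`. Its hydroxyl group sits on a carbon that also bears two methyl groups; one methylene group further along the chain comes C4, which holds a methyl group and the hydrogen H4. The product is the aldehyde `CC(C)(O)C[CH:4](C)[CH:6]=[O:2]`. Reading the two sides against each other tells us which bonds are involved. C4-H4 breaks. C4-C6 forms, and C6-H4 forms, so C6 ends up between the two atoms that were bonded at the start. The reacting atoms C4, C6 and H4 make a ring of three atoms at the transition state.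

That leaves several questions open. Where do the three atoms stand at the start of the stretch in which the bonds change? Where on that stretch does the transition state lie? Which bonds have come further there? And how high is the barrier?

Two conventions are needed to read the answers. For the bonds, bond orders are Wiberg bond orders in the IAO basis. For the energies, energies are given in electronic energy at B3LYP-D3(BJ)/def2-SVP in the gas phase, unless something else is named, and a barrier is counted from the complex of the two partners.

Look now at the three distances among C4, C6 and H4 near the reactant end. In the calculation, at 1% of the stretch of the path in which the bonds change the electronic energy at B3LYP-D3(BJ)/def2-SVP in the gas phase is 6.9 kcal/mol above the complex of the two partners, with C6-H4 at 1.92 Å (bond order 0.06), C4-C6 at 2.73 Å (0.05), C4-H4 at 1.10 Å (0.89).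

Next, keep your eye on H4 and on the two carbons it sits between, and go to the top of the profile. As for its place, the transition state lies at 62% of the stretch of the path in which the bonds change. The optimised saddle point can be described in the same terms: at 62% of the stretch of the path in which the bonds change the electronic energy at B3LYP-D3(BJ)/def2-SVP in the gas phase is 74.4 kcal/mol above the complex of the two partners, with C6-H4 at 1.09 Å (bond order 0.82), C4-C6 at 2.14 Å (0.63), C4-H4 at 1.77 Å (0.07).

Which of the changing bonds has come further at this point? For the two new bonds, at the transition state, C6-H4 is further along than C4-C6. For the old bond set against the new carbon-carbon bond, C4-H4 is further along than C4-C6 at the transition state. On the position of the saddle point as a whole, judged by how far the bond changes have come, the transition state is late.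

Does the path pause anywhere, or hold a second summit? Here the path has a single stage.

That brings us to your question about the hill. The path we have walked has a 74.4 kcal/mol barrier in electronic energy above the complex of the two partners at B3LYP-D3(BJ)/def2-SVP in the gas phase. A second energy evaluation on the same geometries yields an 84.4 kcal/mol barrier in electronic energy above the complex of the two partners at ωB97M-V/def2-TZVP//B3LYP-D3(BJ)/def2-SVP in the gas phase.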